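`O=CC/[C:2]([CH2:4]C=O)=[O+:3]/[O-:7]`

Two methylene groups sit on C2 in `O=CC/[C:2]([CH2:4]C=O)=[O+:3]/[O-:7]>>O=CC/[C:2](=[CH:4]/C=O)[O:3][OH:7]`, and each of them carries an aldehyde group. C4 is one of these methylene carbons, and H4 is among its hydrogens. C2 is doubly bonded to O3, which bears the positive formal charge and is joined to O7, which bears the negative formal charge. On the right side, the former H4 sits on O7 and C4 keeps its aldehyde group. The H4-O7 bond forms and the H4-C4 bond breaks. C4-C2 rises to a double bond, and C2-O3 drops to a single bond. As drawn, from left to right, this step is a 1,4-shift of a hydrogen from the syn alkyl group of a carbonyl oxide to its end oxygen.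

The saddle point and the minima on both sides were optimised at B3LYP-D3(BJ)/def2-SVP in the gas phase, and every other level named here is a single point on those geometries. In the optimised transition state, the aldehyde group on C4 is turned s-trans to the forming C4-C2 double bond. How high is the barrier to carrying H4 across to O7 at the level of the geometry? What do the other levels give for this saddle point, and how far does each stand from that first number?

Energies are given in electronic energy at B3LYP-D3(BJ)/def2-SVP in the gas phase, unless something else is named, and a barrier is counted from the reactant at its lowest located minimum. For this saddle point the calculation gives a barrier of 14.6 kcal/mol in electronic energy above the reactant at its lowest located minimum at B3LYP-D3(BJ)/def2-SVP in the gas phase. Next comes a barrier of 16.9 kcal/mol in electronic energy above the reactant at its lowest located minimum at B3LYP-D3(BJ)/6-31G(d)//B3LYP-D3(BJ)/def2-SVP in the gas phase. A further single point yields a barrier of 16.1 kcal/mol in electronic energy above the reactant at its lowest located minimum at ωB97M-V/def2-TZVP//B3LYP-D3(BJ)/def2-SVP in the gas phase. The remaining single point returns a barrier of 16.9 kcal/mol in electronic energy above the reactant at its lowest located minimum at ωB97X-D/6-311+G(d,p)//B3LYP-D3(BJ)/def2-SVP in the gas phase.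

Now the energy of the step as a whole, from `O=CCC(CC=O)=[O+][O-]` to `O=C/C=C(/CC=O)OO`. Here the calculation arrives at a reaction energy in electronic energy between the separate, relaxed molecules of the two sides at B3LYP-D3(BJ)/def2-SVP in the gas phase that comes to -26.6 kcal/mol. Next stands a reaction energy in electronic energy between the separate, relaxed molecules of the two sides at B3LYP-D3(BJ)/6-31G(d)//B3LYP-D3(BJ)/def2-SVP in the gas phase that comes to -22.9 kcal/mol. A further single point yields a reaction energy in electronic energy between the separate, relaxed molecules of the two sides at ωB97M-V/def2-TZVP//B3LYP-D3(BJ)/def2-SVP in the gas phase that comes to -24.6 kcal/mol. The remaining one returns a reaction energy in electronic energy between the separate, relaxed molecules of the two sides at ωB97X-D/6-311+G(d,p)//B3LYP-D3(BJ)/def2-SVP in the gas phase that comes to -23.9 kcal/mol.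

Each single point now stands beside the barrier at the level of the geometry. Going from B3LYP-D3(BJ)/def2-SVP to B3LYP-D3(BJ)/6-31G(d)//B3LYP-D3(BJ)/def2-SVP, in electronic energy in the gas phase, raises the barrier, counted from the reactant at its lowest located minimum, by 2.3 kcal/mol. In the next case, going from B3LYP-D3(BJ)/def2-SVP to ωB97M-V/def2-TZVP//B3LYP-D3(BJ)/def2-SVP, in electronic energy in the gas phase, raises the barrier, counted from the reactant at its lowest located minimum, by 1.4 kcal/mol. For the remaining level, going from B3LYP-D3(BJ)/def2-SVP to ωB97X-D/6-311+G(d,p)//B3LYP-D3(BJ)/def2-SVP, in electronic energy in the gas phase, raises the barrier, counted from the reactant at its lowest located minimum, by 2.3 kcal/mol.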